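The step is drawn as `C1C(Oc2cc(/[CH:1]=[N:6]\c3ccc(F)cc3)cc(c12)OC)(C)C.[C@H]1(CCC[N:9]1/[CH:7]=[CH:3]/C)[C:8]([OH:11])=O>>O=[C:8]([C@H]1/[N+:9](CCC1)=[CH:7]\[C@@H:3]([C@H:1](c1cc2c(c(OC)c1)CC(C)(C)O2)[NH:6]c1ccc(F)cc1)C)[O-:11]`. In the substrate, C1 carries an aryl ring bearing a methoxy group and a fused oxygen ring with two methyl groups, and it is double-bonded to N6, which bears a fluorophenyl ring. In the propanal proline enamine, C3 carries the methyl group and is double-bonded to C7, and C7 is bonded to the ring nitrogen N9. The ring carbon next to N9 carries the carboxylic acid group, whose O11 bears H11, with C8 as its carbon.

What happens here is an addition of a proline enamine to an imine.

Between the two sides, C1-C3 forms, N6-H11 forms and H11-O11 breaks. C1-N6 becomes single, C7-C3 falls to a single bond, and N9-C7 rises to a double bond. In the product, N9 bears a formal positive charge and O11 a formal negative charge.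

How high is the saddle point of this change? And how many different numbers can correctly stand for that one height?

On the height of the saddle point, the zero is the isolated molecules, with gas-phase electronic energy, if nothing else is said. Structures and energies come from OrbMol v2 (a neural network potential). In the calculation, the step has a 6.6 kcal/mol barrier in electronic energy above the isolated molecules. The barrier comes from one starting conformer.

The next kind of energy is free energy. Grimme's treatment of low modes gives each vibration an entropy between that of a harmonic oscillator and that of a free rotor, closer to the rotor the softer the vibration, and it keeps zero-point energy and enthalpy harmonic. The barrier measured from the isolated molecules goes up by 17.3 kcal/mol once free energy (298 K and 1 atm, low modes after Grimme) replaces electronic energy. The same saddle point then stands at a 23.9 kcal/mol barrier in free energy above the separated molecules.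

From where is the barrier counted? The two partners offer a choice between two zeros. Counting from the two partners' complex instead of the isolated molecules puts 12.0 kcal/mol on the electronic barrier. The saddle point has an 18.6 kcal/mol barrier in electronic energy above the complex of the two partners. Its counterpart is a 21.2 kcal/mol barrier in free energy above the complex of both partners.

The step has a reaction energy of 3.7 kcal/mol in electronic energy from the first minimum to the last (the zero here is the complex, not the separate molecules). The potential was fitted to ωB97M-V/def2-TZVPD. To agree with DFT on steps of this kind, the energy of the saddle point was lowered by three tenths of a kcal/mol. Zero-point energy is left out of the electronic energies, while a hydrogen moves in this step.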